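In this case the forecaster could see the structures, the bonds that change, the level and the medium, and it could see no number of the calculation. The reactant `O=[S:3]1(=O)[CH2:5][CH:4]=[CH:1][CH2:7]1` is a five-membered ring of S3, C5, C4, C1 and C7. S3 bears two oxygen atoms, C5 and C7 are the methylene carbons bonded to it, and the double bond between C4 and C1 lies opposite it. The bonds C5-S3 and C7-S3 break, and S3 leaves with its two oxygen atoms as sulfur dioxide, `O=S=O`. The four carbons remain as the diene `[CH2:5]=[CH:4][CH:1]=[CH2:7]`. In that diene C5-C4 rises to a double bond, C1-C7 rises to a double bond and C4-C1 drops to a single bond. The structures leave open how high the barrier stands, how long the two breaking bonds are at the saddle point and what the transition state looks like.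

The forecaster pictured one event in which both carbon-sulfur bonds would break. It reasoned that the ring was symmetric about the sulfur. It concluded that the two bonds would be equivalent at the saddle point. The forecaster judged that sulfur dioxide would be an excellent leaving unit. It argued that the two methylene carbons would gain stabilization as the bonds lengthened. Two strong sigma bonds would still have to stretch at once, while the new pi bonds would be only partly formed. The terminal carbons would also have to rotate to align with the central pi system. These costs were expected to set the height of the barrier. Each carbon-sulfur bond should stand stretched well beyond its normal length at the saddle point, yet it should be far from broken. The forecaster reasoned that the bond breaking would be about midway. It concluded that the transition state should sit centrally between reactant and products.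

For the energies of this step, barriers are counted from the reactant at its lowest located minimum; unless something else is named they are given in free energy (low modes after Grimme, 1 M), in the gas phase, at PBE0-D3(BJ)/def2-SVP//B3LYP-D3(BJ)/def2-SVP. Between the two sides of the equation the calculation gives a reaction energy in free energy (low modes after Grimme, 1 M) between the separate, relaxed molecules of the two sides at PBE0-D3(BJ)/def2-SVP//B3LYP-D3(BJ)/def2-SVP in the gas phase that comes to 3.6 kcal/mol. For the climb itself it arrives at a barrier in free energy (low modes after Grimme, 1 M) above the reactant at its lowest located minimum at PBE0-D3(BJ)/def2-SVP//B3LYP-D3(BJ)/def2-SVP in the gas phase that comes to 24.2 kcal/mol. The blind forecast of 35.0 kcal/mol for the barrier in free energy (low modes after Grimme, 1 M) above the reactant at its lowest located minimum at PBE0-D3(BJ)/def2-SVP//B3LYP-D3(BJ)/def2-SVP in the gas phase was 10.8 kcal/mol too high.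

The geometry comes next. The reactant has a C5-S3 distance of 1.84 Å at the reactant end of the path and a C7-S3 distance of 1.84 Å. The optimised saddle point has a C5-S3 distance of 2.33 Å at the transition state; the forecast of 2.38 Å for C5-S3 was 0.05 Å too long, which counts as a hit. On the other side of the sulfur stands a C7-S3 distance of 2.31 Å. The forecast of 2.38 Å for C7-S3 was 0.07 Å too long, which counts as a hit.

For the electronic side of the change, charges are IAO charges and bond orders are Wiberg bond orders in the IAO basis, at B3LYP-D3(BJ)/def2-SVP. The carbon chain at the saddle point carries a C5-C4 bond order of 1.40 at the transition state, a C1-C7 bond order of 1.39 and a C4-C1 bond order of 1.49. The sulfur carries a charge of 1.91 e on S3 at the reactant end of the path and a charge of 1.53 e on S3 at the transition state. The methylene carbon C5 shows a charge of -0.44 e on C5 at the reactant end of the path and a charge of -0.32 e on C5 at the transition state. Its counterpart C7 shows a charge of -0.44 e on C7 at the reactant end of the path and a charge of -0.33 e on C7 at the transition state.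

The remaining question is how far the two breaking bonds have come. The saddle point has a C5-S3 bond order of 0.34 and a C7-S3 bond order of 0.35. The path runs in one stage, and along the path C7-S3 and C5-S3 change together. At the transition state, C7-S3 and C5-S3 are about equally far along. On average the two breaking bonds stand at 55% of their change in bond order at the transition state. The blind forecast that the transition state would be central holds: this is a central transition state.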